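In `O=[C:4]1[C@H:7]2[CH:8]=[C:9](C(F)(F)F)[C@@H:1]([O:6]1)[CH:2]=[C:3]2C(F)F>>O=[C:4]=[O:6].FC(F)[c:3]1[cH:7][cH:8][c:9](C(F)(F)F)[cH:1][cH:2]1`, a trifluoromethyl group sits on C9 and a difluoromethyl group sits on C3. Neither stands on an atom of a breaking bond: C9 is the neighbour of C1, and C3 is the neighbour of C7. C1 carries the ring oxygen O6, C7 carries the carbonyl carbon C4, and O6 and C4 are joined to each other. These two atoms form a lactone bridge across a carbon ring of six members.

What has to change? Two bonds break, C7-C4 and C1-O6. O6-C4 rises to a double bond, and the bridge leaves as carbon dioxide. The six ring carbons stay joined and end as a benzene ring, with the two fluorinated groups opposite each other.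

As drawn, from left to right, this step is a retro-Diels-Alder loss of carbon dioxide from the bicyclic adduct of a 2-pyrone and an alkyne.

How high should the climb be, and where should the step end? The forecaster reasoned that bridged lactones of this sort would lose carbon dioxide on mild heating. It thought that the two fluorinated groups would lower the barrier a little. The forecaster argued that a new benzene ring and a molecule of carbon dioxide would outweigh the two lost sigma bonds. It concluded that the reaction energy would be negative.

How high is the climb, then? Barriers are counted from the reactant at its lowest located minimum; unless something else is named they are given in electronic energy, in the gas phase, at ωB97M-V/def2-TZVP//B3LYP-D3(BJ)/def2-SVP. For this step the calculation gives a barrier of 20.5 kcal/mol in electronic energy above the reactant at its lowest located minimum at ωB97M-V/def2-TZVP//B3LYP-D3(BJ)/def2-SVP in the gas phase. The blind forecast of 26.0 kcal/mol for the barrier in electronic energy above the reactant at its lowest located minimum at ωB97M-V/def2-TZVP//B3LYP-D3(BJ)/def2-SVP in the gas phase was 5.5 kcal/mol too high.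

Does the number depend on where the count begins? The path has a zero of its own, and the same saddle point comes with a barrier of 20.3 kcal/mol in electronic energy above the minimum at the reactant end of the path at ωB97M-V/def2-TZVP//B3LYP-D3(BJ)/def2-SVP in the gas phase.

What do other levels make of the same geometries? The barrier in electronic energy above the reactant at its lowest located minimum in the gas phase, always with the saddle point and the minima on both sides as optimised at B3LYP-D3(BJ)/def2-SVP, comes to 15.6 kcal/mol at B3LYP-D3(BJ)/def2-SVP, 15.1 kcal/mol at B3LYP/6-31G(d), 18.0 kcal/mol at PBE0-D3(BJ)/def2-TZVP, 19.6 kcal/mol at ωB97X-D/def2-TZVP and 20.5 kcal/mol at ωB97M-V/def2-TZVP. Taken one at a time, going from B3LYP-D3(BJ)/def2-SVP to B3LYP/6-31G(d)//B3LYP-D3(BJ)/def2-SVP, in electronic energy in the gas phase, moves the barrier, counted from the reactant at its lowest located minimum, by 0.5 kcal/mol, which counts as about the same. Next, going from B3LYP-D3(BJ)/def2-SVP to PBE0-D3(BJ)/def2-TZVP//B3LYP-D3(BJ)/def2-SVP, in electronic energy in the gas phase, raises the barrier, counted from the reactant at its lowest located minimum, by 2.4 kcal/mol. Then going from B3LYP-D3(BJ)/def2-SVP to ωB97X-D/def2-TZVP//B3LYP-D3(BJ)/def2-SVP, in electronic energy in the gas phase, raises the barrier, counted from the reactant at its lowest located minimum, by 4.0 kcal/mol.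

What does a surrounding medium do to the barrier? Going from the gas phase to a conductor-like polarizable continuum model of acetonitrile at B3LYP-D3(BJ)/def2-SVP, in electronic energy, moves the barrier, counted from the reactant at its lowest located minimum, by 0.2 kcal/mol, which counts as about the same. Likewise, going from the gas phase to the SMD (solvation model based on density) continuum model of acetonitrile at B3LYP-D3(BJ)/def2-SVP, in electronic energy, moves the barrier, counted from the reactant at its lowest located minimum, by 0.1 kcal/mol, which counts as about the same. For the second solvent, going from the gas phase to a conductor-like polarizable continuum model of toluene at B3LYP-D3(BJ)/def2-SVP, in electronic energy, moves the barrier, counted from the reactant at its lowest located minimum, by 0.1 kcal/mol, which counts as about the same. In its other model, going from the gas phase to the SMD (solvation model based on density) continuum model of toluene at B3LYP-D3(BJ)/def2-SVP, in electronic energy, moves the barrier, counted from the reactant at its lowest located minimum, by 0.0 kcal/mol, which counts as about the same.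

Where does the step lead? The path has a reaction energy in electronic energy between the minima at the two ends of the path at ωB97M-V/def2-TZVP//B3LYP-D3(BJ)/def2-SVP in the gas phase that comes to -47.5 kcal/mol. The same path shows a reaction energy in electronic energy between the minima at the two ends of the path at B3LYP-D3(BJ)/def2-SVP in the gas phase that comes to -52.9 kcal/mol. The step has a reaction energy in electronic energy between the separate, relaxed molecules of the two sides at ωB97M-V/def2-TZVP//B3LYP-D3(BJ)/def2-SVP in the gas phase that comes to -44.2 kcal/mol. The blind forecast of -45.0 kcal/mol for the reaction energy in electronic energy between the separate, relaxed molecules of the two sides at ωB97M-V/def2-TZVP//B3LYP-D3(BJ)/def2-SVP in the gas phase was 0.8 kcal/mol too low, which counts as a hit.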